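At the reactant end of the path I have two partners: the selenide `c1cc([Se]c2ccoc2)co1` and the peracid `CC(=O)OO`. With labels on the atoms that react, the whole step reads `c1cc([Se:7]c2ccoc2)co1.C[C:8](=[O:2])[O:9][OH:6]>>c1cc([Se:7](c2ccoc2)=[O:6])co1.C[C:8]([OH:2])=[O:9]`. The step drawn here, read from left to right, is an oxidation of a selenide to the selenoxide by a peracid.

Each of the two rings is a furan, five atoms with one oxygen. Each ring is joined to Se7 through a carbon that is not next to the ring oxygen, and Se7 carries no oxygen yet. In the peracid, a methyl group sits on C8, C8 carries O2 as a double bond and O9 as a single bond, O9 is joined to O6, and O6 carries H6. On the right of the arrow, Se7 carries O6 as a double bond beside its two rings, and the acid carries the former H6 on O2 with O9 double-bonded to C8.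

Reading across the arrow, Se7-O6 forms and O6-O9 breaks. O6-H6 breaks and H6-O2 forms, which takes H6 from one oxygen of the peracid to another. C8-O2 drops to a single bond and O9-C8 rises to a double bond. Se7 has to pick up O6, and O6 has to give up both O9 and H6.

Two conventions come next. By bond order is meant the Wiberg bond order in the IAO basis. Unless something else is named, barriers are counted from the complex of the two partners and given in electronic energy, in the gas phase, at B3LYP-D3(BJ)/def2-SVP.

Where does the transition state lie? The transition state comes at 41% of the stretch of the path in which the bonds change. The atom to watch there is O6: at 41% of the stretch of the path in which the bonds change, the electronic energy at B3LYP-D3(BJ)/def2-SVP in the gas phase is 12.8 kcal/mol above the complex of the two partners, with Se7-O6 at 2.27 Å (bond order 0.42), H6-O2 at 1.70 Å (0.13), O6-H6 at 1.00 Å (0.73), O6-O9 at 1.80 Å (0.53).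

How high is that climb? The calculation gives a barrier of 12.8 kcal/mol at B3LYP-D3(BJ)/def2-SVP in the gas phase, in electronic energy, above the complex of the two partners. Beside it stands a barrier of 21.1 kcal/mol at ωB97M-V/def2-TZVP//B3LYP-D3(BJ)/def2-SVP in the gas phase, in electronic energy, above the complex of the two partners.

How far have the bond changes come at the transition state? Judged by how far the bond changes have come at the transition state, 25% on average (under 40% early, over 60% late), the transition state is early; the per cent of the stretch says where it lies on the way, which is another measure. Which bonds have moved further there? Se7-O6 is further along than O6-H6 at the transition state, and O6-O9 is further along than H6-O2 at the transition state.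

Do the bonds change together or one after the other? Along the path Se7-O6 changes before O6-H6, and along the path H6-O2 lags behind O6-O9. At O6, O6-O9 reaches half of its change at 45% of the stretch of the path in which the bonds change, and Se7-O6 reaches half of its change at 54% of that stretch. For H6, H6-O2 reaches half of its change at 90% of that stretch, and O6-H6 reaches half of its change at 91% of that stretch. Along the path H6-O2 and O6-H6 change together. The path runs in one stage.

The bond to look at now is H6-O2, the one that takes up the hydrogen: at 99% of the stretch of the path in which the bonds change, the electronic energy at B3LYP-D3(BJ)/def2-SVP in the gas phase is 10.1 kcal/mol below the complex of the two partners, with Se7-O6 at 1.79 Å (bond order 1.03), H6-O2 at 1.06 Å (0.62), O6-H6 at 1.48 Å (0.23), O6-O9 at 2.33 Å (0.04). The path goes on beyond the point at 99% of that stretch: the energy there is still 22.4 kcal/mol above the minimum at the product end of the path. In the calculation the step has a -32.5 kcal/mol reaction energy at B3LYP-D3(BJ)/def2-SVP in the gas phase, in electronic energy, between the minima at the two ends of the path.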